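In `C[C:2]#[N+:6][N-:8][C:3](c1ccccc1Cl)=[O:4]>>C[c:2]1[n:6][n:8][c:3](-c2ccccc2Cl)[o:4]1`, the one bond that has to be made is C2-O4, and none has to be broken. The step drawn here, read from left to right, is a ring closure of an N-acyl nitrile imine to a 1,3,4-oxadiazole.

On the left stands an open chain with formal charges of opposite sign on two neighbouring nitrogens. C2 carries a methyl group and is triple-bonded to N6, the nitrogen with the positive charge. N6 is joined to N8, the nitrogen with the negative charge, and N8 is joined to C3, the carbon of a carbonyl group whose oxygen is O4. C3 also carries a phenyl ring with a chlorine atom on the ring carbon next to the point of attachment. On the right stands a neutral molecule built on a five-membered ring. Its ring atoms are C2, N6, N8, C3 and O4, and it carries no formal charges. The new bond C2-O4 closes the ring between the carbon bearing the methyl group and the carbonyl oxygen. Written with alternating single and double bonds, the ring has C2-N6 as a double bond in place of the triple bond, N8-C3 rises to a double bond, and C3-O4 drops to a single bond.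

Each reaction energy is taken between the reactant and the product, each at its lowest located minimum; the energies are electronic, in the gas phase; the two levels differ in how the energy is computed, not in the structures: the geometries are those of B3LYP-D3(BJ)/def2-SVP. From M06-2X/def2-TZVP to ωB97M-V/def2-TZVP this step's reaction energy goes from -38.4 kcal/mol to -41.6 kcal/mol; that is a shift of -3.2 kcal/mol. Within the class, over 134 counted steps, the median shift is -3.3 kcal/mol and eight of ten fall between -3.6 kcal/mol and -3.1 kcal/mol; this step, one of those counted, lies inside that span. For a further step of this class, the reaction energy at ωB97M-V/def2-TZVP is estimated as the one at M06-2X/def2-TZVP less 3.3 kcal/mol, give or take 0.3 kcal/mol, as far as that span reaches from the median; that margin is on the change of level alone. On this step: -38.4 kcal/mol less 3.3 kcal/mol gives -41.7 kcal/mol; at ωB97M-V/def2-TZVP the calculation gives -41.6 kcal/mol, a gap of 0.1 kcal/mol, inside the margin.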